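Student: What has to happen between `C#C` and `[H]/N=C(\C)CC` for two hydrogens to change hands, and how high is the barrier?

Tutor: Look at the drawn structures, `[CH:1]#[CH:3].[H]/N=C(\C)[CH2:9][CH3:5]>>[CH2:1]=[CH2:3].[H]/N=C(\C)[CH:9]=[CH2:5]`, and ask what sits next to the reacting atoms. C9 is a methylene carbon bonded directly to the imine carbon, which also carries a methyl group. C5 is the methyl carbon at the end of the ethyl group, one bond further out. C1 and C3 are the two carbons of the alkyne, each bearing one hydrogen. Comparing the two sides, C9-H9 breaks and C5-H5 breaks, while C3-H9 forms and C1-H5 forms. C9-C5 rises to a double bond, which in the product stands next to the imine double bond. The triple bond between C3 and C1 is drawn as a double bond in the product. The reacting atoms form a ring of six atoms at the saddle point.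

A forecaster who saw only the structures reasoned that bending the alkyne and moving two hydrogens in a compact ring should cost a great deal. It thought the position of C9 beside the imine carbon should weaken C9-H9 and bring the barrier under that of a plain alkane. The forecaster argued that the products should be the more stable side, so the breaking bonds would be little stretched and the forming ones long. It reasoned that the developing conjugation would stabilise C9 as H9 leaves, so C9-H9 should have lost more than C3-H9 had gained.

The RGD1 data set gives the saddle point and the energies: electronic energies at B3LYP-D3/TZVP in the gas phase, each side as the set optimised it, each molecule on its own. Ours, on the set's geometries, are the bond orders (Wiberg, IAO basis) and the IAO charges, at B3LYP-D3(BJ)/def2-SVP. The set assigned the saddle point to this reaction with a trained classifier, and it reports no path followed from it at a DFT level.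

The optimised saddle point shows lengths of 1.34 Å for C3-H9 and 1.50 Å for C1-H5 and 1.40 Å for C9-H9 and 1.25 Å for C5-H5 at the transition state. For the forming bond to H9, the forecast of 1.42 Å for C3-H9 is 0.08 Å longer than the calculated value and counts as a hit. On its breaking counterpart: the forecast of 1.36 Å for C9-H9 is 0.04 Å shorter than the calculated value and counts as a hit.

How far has each bond come? In bond order, C9-H9 has made 53% of its change in bond order, and C3-H9 has made 50% of its change in bond order. The blind forecast that C9-H9 would be further along than C3-H9 at the transition state does not hold: C9-H9 and C3-H9 are about equally far along at the transition state. Around the other hydrogen, C5-H5 has made 36% of its change in bond order at the transition state, and C1-H5 has made 35% of its change in bond order; here too C5-H5 and C1-H5 are about equally far along at the transition state. The carbon skeleton has a C9-C5 bond order of 1.25 at the transition state and a C3-C1 bond order of 2.39. Over the ring, on average the four forming and breaking bonds stand at 44% of their change in bond order, and the transition state is central.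

Now the energies. The calculation finds a 40.4 kcal/mol barrier above the separate reactants. As to the height, the blind forecast of 46.0 kcal/mol for the barrier lies 5.6 kcal/mol over the calculated value. Setting the two sides against each other yields a reaction energy of -16.5 kcal/mol. The way back has a reverse barrier of 56.9 kcal/mol above the separate products.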